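4-methoxyphenyl member: `COc1ccc([N:2]2[CH2:7][C:3](C)(C)[C:9]2=O)cc1>>COc1ccc([N:2]=[C:9]=O)cc1.C[C:3](C)=[CH2:7]`

3-nitrophenyl member: `C[C:3]1(C)[CH2:7][N:2](c2cccc([N+](=O)[O-])c2)[C:9]1=O>>C[C:3](C)=[CH2:7].O=[N+]([O-])c1cccc([N:2]=[C:9]=O)c1`

As drawn, from left to right, either reaction is a [2+2] cycloreversion of a beta-lactam to an alkene and an isocyanate.

Same in both members: a four-membered ring of N2, C7, C3 and C9. N2 is the ring nitrogen, bonded to the methylene carbon C7 and to the carbonyl carbon C9. C3 completes the ring between C7 and C9 and carries two methyl groups. C9 keeps its oxygen throughout. Two bonds break, on opposite sides of the ring: C3-C9 and C7-N2. C3-C7 rises to a double bond, and N2-C9 rises to a double bond. Note for later: no bond appears between atoms that were unconnected in the ring, which simply opens into two molecules.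

What differs is one group, the aryl group on N2. N2 is a reacting atom, and the phenyl ring stands directly on it. In the 4-methoxyphenyl member the phenyl ring has a methoxy group para to the carbon bonded to N2; in the 3-nitrophenyl member it has a nitro group meta to that carbon. Those two substituents sit further off, on the phenyl ring and on no reacting atom.

Products: the alkene is the same molecule from both members, with two methyl groups on C3 and a methylene end at C7. The other product is an aryl isocyanate, with N2 doubly bonded to C9 and C9 doubly bonded to oxygen; N2 carries the 4-methoxyphenyl group in one case and the 3-nitrophenyl group in the other.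

No lower barrier is named where the two lie within 1.0 kcal/mol; the geometries come from B3LYP-D3(BJ)/def2-SVP for both levels; the two barriers have the same kind of zero: the reactant at its lowest located minimum; all barriers here are electronic energies in the gas phase.

The 4-methoxyphenyl member's barrier stands at 55.3 kcal/mol and the 3-nitrophenyl member's at 57.1 kcal/mol at B3LYP-D3(BJ)/def2-SVP; between the two lies a gap of 1.8 kcal/mol, the 4-methoxyphenyl member being the lower.

For the 4-methoxyphenyl member the barrier at ωB97M-V/def2-TZVP is 59.5 kcal/mol, for the 3-nitrophenyl member it is 59.7 kcal/mol: 0.2 kcal/mol apart, and so too close to call.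

Set against B3LYP-D3(BJ)/def2-SVP, ωB97M-V/def2-TZVP moves the 4-methoxyphenyl member's barrier by +4.2 kcal/mol and the 3-nitrophenyl member's by +2.6 kcal/mol; taken as the 3-nitrophenyl member's barrier less the 4-methoxyphenyl member's, the gap is +1.8 kcal/mol at B3LYP-D3(BJ)/def2-SVP and +0.2 kcal/mol at ωB97M-V/def2-TZVP, a move of 1.6 kcal/mol.

Across 41 counted pairs of 32 reactions in this class, the sizes of the moves have these medians: 2.3 kcal/mol for a barrier, 0.4 kcal/mol for a gap; for eight of ten gaps the move is 0.5 kcal/mol or less; of the 12 pairs whose gap is called at B3LYP-D3(BJ)/def2-SVP, the order at ωB97M-V/def2-TZVP is the same in 7, the reverse in none and too close to call in 5; this pair is one of those counted.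

Turning to a further pair of the class, carry the gap over from B3LYP-D3(BJ)/def2-SVP to ωB97M-V/def2-TZVP unchanged and allow 0.5 kcal/mol, which covers eight cases of ten; against a gap's 0.4 kcal/mol, a barrier's own median move is 2.3 kcal/mol: twice as much or more; these numbers are on the change of level alone, not on how true either level is.

Worked on this pair: a move of 1.6 kcal/mol, beyond the allowance of 0.5 kcal/mol; the order of the two is called at B3LYP-D3(BJ)/def2-SVP and too close to call at ωB97M-V/def2-TZVP.

How often such an estimate holds was counted on some computed cases of the class; for further cases it may hold less often.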